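Which bonds have to be made and broken when this molecule comes apart: `O=[C:4]1[O:7][CH2:9][C@@H:1]1c1ncco1>>O=[C:4]=[O:7].c1coc([CH:1]=[CH2:9])n1`?

Two bonds have to be broken, C1-C4 and C9-O7. What is made sits on pairs of atoms that are joined already: C1-C9 rises to a double bond, and O7-C4 rises to a double bond. The step drawn here, read from left to right, is a loss of carbon dioxide from a beta-lactone ([2+2] cycloreversion to an alkene).

Start with the reactant, `O=[C:4]1[O:7][CH2:9][C@@H:1]1c1ncco1`. Its ring holds four atoms as drawn, and walking round it takes you from C1 to C4, on to O7, on to C9 and back to C1. C4 is the carbonyl carbon: it carries a doubly bonded oxygen outside the ring and is joined to O7, the ring oxygen, and to C1. C9 is a methylene carbon with two hydrogens, joined to O7 and to C1. C1 carries one hydrogen and an oxazole ring, a five-membered ring of three carbons, one nitrogen and one oxygen; the ring carbon bound to C1 stands between that nitrogen and that oxygen. C1 is the one stereocentre of the molecule as drawn.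

Now look at the two bonds that break. C1-C4 and C9-O7 are opposite edges of the ring, and cutting them leaves two pairs of ring atoms: C4 with O7, and C1 with C9. The oxazole ring stands outside the bonds that change, and its atoms are drawn the same on both sides.

One molecule gives two. On one side stands `O=[C:4]=[O:7]`, carbon dioxide, in which C4 bears two doubly bonded oxygens, O7 and the old carbonyl oxygen. On the other stands `[CH2:9]=[CH:1]c1ncco1`, in which C1 and C9 make up a vinyl group on the oxazole ring, and C1 is a stereocentre no longer.

Both barriers count from the reactant at its lowest located minimum, at B3LYP-D3(BJ)/def2-SVP, with geometries and harmonic frequencies of that level, as an ideal gas at 298.15 K and 1 atm; in this class one molecule passes through the saddle point. Added here are the changes in zero-point energy and thermal enthalpy and the entropy term, which is minus the temperature times the change in entropy. The barrier goes from 36.9 kcal/mol in electronic energy to 33.9 kcal/mol in free energy: by -3.0 kcal/mol. By itself the entropy term is -0.5 kcal/mol: on one molecule's way to the saddle point, translation and nearly all rotation stay as they were. In the 170 reactions counted for this class the median correction is -2.9 kcal/mol, four in five from -3.4 kcal/mol to -2.3 kcal/mol; here it lies inside that range. A margin of 0.6 kcal/mol around the electronic barrier less 2.9 kcal/mol took in at least four in five of these reactions: keep it for a further reaction. Here: 36.9 kcal/mol less 2.9 kcal/mol leaves 34.0 kcal/mol, against 33.9 kcal/mol computed: 0.1 kcal/mol apart, inside the margin.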